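`C[C@@:2](O)([C:7]#N)[C:4](N)=[O:1]`

Which bonds change in the ring of four reacting atoms C2, C7, C4 and O1 at the saddle point of `C[C@@:2](O)([C:7]#N)[C:4](N)=[O:1]>>C[C@:2]1(O)[O:1][C@:4]1(N)[C:7]#N`, and what correction does the barrier of this step carry? Sorted by what happens to the bonds, this step stands with steps that start from one molecule, from two public data sets, recomputed at one level, in which likewise a carbon-carbon bond forms, a carbon-oxygen bond forms, a carbon-carbon bond breaks and a carbon-oxygen double bond becomes a single bond. For the class it counts which bonds change and which of them share an atom, nothing else in the molecule; no member has more than 10 non-hydrogen atoms. The reactant is an open-chain molecule with no charge as drawn. Its stereocentre C2 carries four groups: a methyl group, a hydroxyl group, the cyano group through its carbon C7, and the amide carbon C4. C4 carries an amino group and is doubly bonded to O1. In the step, C2-C7 breaks and C4-C7 forms, which takes the cyano group from C2 to C4. C2-O1 forms, and C4-O1 drops to a single bond. The product is an isomer of the reactant, an oxirane whose new three-membered ring consists of C2, O1 and C4. C2 now bears the methyl and hydroxyl groups besides its two ring bonds, and C4 bears the amino and cyano groups besides its own two, which makes C4 a second stereocentre. The two barriers are taken from the minimum at the reactant end of the path; one level serves throughout, B3LYP-D3(BJ)/def2-SVP in the gas phase, for geometries and harmonic frequencies too; in this class one molecule passes through the saddle point. Zero-point energy is what a molecule's vibrations keep at absolute zero; a barrier takes in its change from starting point to saddle point. The electronic barrier of this step, 78.4 kcal/mol, becomes 76.2 kcal/mol with zero-point energy: the correction amounts to -2.2 kcal/mol. 118 steps counted for the class: a median correction of -2.3 kcal/mol, four in five between -3.8 kcal/mol and -1.5 kcal/mol; this step's correction lies inside that range. A margin of 1.5 kcal/mol around the electronic barrier less 2.3 kcal/mol took in at least four in five of these steps: keep it for a further step. Applied here the rule yields 76.1 kcal/mol, the calculation 76.2 kcal/mol; that leaves 0.1 kcal/mol, which is inside the margin.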